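`CC[C@@]1(C=O)C[C@@H:6]2[C:7](=O)[O:9][C@H:4]1[CH:3]=[CH:2]2`

Look for two bonds, C6-C7 and C4-O9, in this reaction: `CC[C@@]1(C=O)C[C@@H:6]2[C:7](=O)[O:9][C@H:4]1[CH:3]=[CH:2]2>>O=[C:7]=[O:9].CC[C@@]1(C=O)C[CH:6]=[CH:2][CH:3]=[CH:4]1`. The step drawn here, read from left to right, is a retro-Diels-Alder loss of carbon dioxide from the bicyclic adduct of a 2-pyrone and an alkene.

What stands on the left? One molecule, a bridged bicyclic lactone with C6 and C4 as its bridgeheads. Three bridges run between them: C7 and O9, the ester link; C2 and C3, joined by a double bond; and two saturated carbons. What stands on the right? Two molecules: carbon dioxide, and a six-membered carbocycle with two double bonds.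

Which bonds are gone? C6-C7 breaks at one bridgehead, and C4-O9 breaks at the other. Which bonds are new? You will find no new pair of bonded atoms here, but you do find changes between atoms that were already joined. C6-C2 rises to a double bond, and C3-C4 rises to a double bond, while C2-C3 drops to a single bond. O9-C7 also rises to a double bond, which gives C7 two double bonds to oxygen.

And what sits at the reacting atoms? C6 carries one hydrogen and is bonded to a methylene. C4 carries one hydrogen and is bonded to the ring carbon bearing the ethyl and formyl groups.

The geometries come from B3LYP-D3(BJ)/def2-SVP and stay the same at both levels; each reaction energy is taken between the separate, relaxed molecules of the two sides; the energies are electronic, in the gas phase. From B3LYP/def2-SVP to B3LYP-D3(BJ)/def2-SVP this step's reaction energy goes from -9.6 kcal/mol to -3.5 kcal/mol: the reaction energy shifts by +6.1 kcal/mol. Among the 384 steps counted for this class, the same change of level shifts the reaction energy by +6.2 kcal/mol in the median, by +5.5 kcal/mol to +7.2 kcal/mol in eight of ten; this step, one of those counted, lies inside that span. On a further step of the class, add 6.2 kcal/mol to its reaction energy at B3LYP/def2-SVP to estimate the one at B3LYP-D3(BJ)/def2-SVP, allowing 1.0 kcal/mol, that span's farthest reach from its median; the margin is on the shift between the two levels alone, not on how accurate either level is. This step by the rule: -9.6 kcal/mol plus 6.2 kcal/mol comes to -3.4 kcal/mol, against -3.5 kcal/mol at B3LYP-D3(BJ)/def2-SVP; the difference, 0.1 kcal/mol, is inside the margin.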